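Note to self, for later. Groups at the reacting atoms of `CC(C)C[C:1]([C-:2](C(F)(F)F)[N+:3](C)=[CH2:4])=[O:5]>>CC(C)C[C:1]1=[C:2](C(F)(F)F)[N:3](C)[CH2:4][O:5]1`: C2 carries a trifluoromethyl group and the formal minus charge, C1 next to it carries an isobutyl group and a double bond to O5, and N3 carries a methyl group, the formal plus charge and a double bond to the methylene end C4. The step drawn here, read from left to right, is a ring closure of an acyl azomethine ylide to a 4-oxazoline. The left side is one open-chain molecule: C2 links the acyl part, C1 and O5, to the nitrogen part, N3 and C4. Its two formal charges sit on neighbouring atoms, C2 and N3, and cancel. The right side is also one molecule, with no formal charges. It holds a five-membered ring of three carbons, one nitrogen and one oxygen. The one new bond is C4-O5, which joins the methylene end to the carbonyl oxygen and closes the ring. The drawing marks no bond as broken. C1-O5 drops to a single bond, and so does N3-C4. C2-C1 rises to a double bond inside the ring. In the ring, O5 is bonded to C1 and C4, and N3 to C2 and C4, so the isobutyl group stands on the oxygen-bearing ring carbon and the trifluoromethyl group on the nitrogen-bearing one. One set of geometries, optimised at B3LYP-D3(BJ)/def2-SVP, serves both levels; a reaction energy is the difference between the reactant and the product, each at its lowest located minimum; all energies are electronic energies in the gas phase. The reaction energy of this step is -11.5 kcal/mol at B3LYP/def2-SVP, -11.4 kcal/mol at B3LYP-D3(BJ)/def2-SVP; the shift is +0.1 kcal/mol. Among the 55 steps counted for this class, shifts run from +0.4 kcal/mol to +1.7 kcal/mol in eight cases of ten, with a median of +1.0 kcal/mol; among those counted, this step lies under that span. Given a further step of the class, its reaction energy at B3LYP/def2-SVP plus 1.0 kcal/mol stands for the one at B3LYP-D3(BJ)/def2-SVP, with a margin of 0.7 kcal/mol, as far as that span reaches from the median; the margin is on the shift between the two levels alone, not on how accurate either level is; 0.7 kcal/mol of margin on a median of 1.0 kcal/mol is more than half: what carries to a further step is the direction of the shift more than its size. For this step the rule yields -11.5 kcal/mol plus 1.0 kcal/mol, that is -10.5 kcal/mol; the value computed at B3LYP-D3(BJ)/def2-SVP is -11.4 kcal/mol; the difference, 0.9 kcal/mol, is outside the margin; without the median shift the two values lie 0.1 kcal/mol apart: on this step the rule widens the gap.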